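On seeing the two structures, the forecaster thought of a dipole adding across an alkene to give a ring. The drawn reaction is `CC(=O)[C:9]#[N+:7][O-:2].C[C:5](C)=[CH2:3]>>CC(=O)[C:9]1=[N:7][O:2][C:5](C)(C)[CH2:3]1`. One molecule carries an acetyl group on C9, which is joined to N7, and N7 in turn bears O2 with its formal negative charge. The other molecule has a methylene end, C3, and a carbon with two methyl groups, C5. In the drawing, C9-C3 forms and O2-C5 forms, and the product holds a ring of five atoms.

The forecaster reasoned that the acetyl group should make the dipole the more electrophilic of the two molecules. It reasoned that the alkene with its two methyl groups would supply electrons from its occupied pi orbital to the empty pi orbital of the dipole. To the forecaster, the contact between C3 and C9 would be the one carried by this main orbital interaction, so that distance was expected to be the shorter of the two at the saddle point. The contact of O2 with C5 was expected to stay much longer, since the forecaster thought the interaction there would be weaker and that the two methyl groups would stand in its way. For the barrier, the forecaster reasoned that the two molecules should pair well. It also argued that the methyl groups at C5 and the giving up of two pi systems would cost something. Long forming bonds and an exothermic ring closure led the forecaster to an expected early transition state.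

Now to the calculation, and to names for the two molecules: partner A is `CC(=O)[C:9]#[N+:7][O-:2]`, which bears O2, N7 and C9, and partner B is `[CH2:3]=[C:5](C)C`, which bears C3 and C5. The reacting atoms form a ring of five atoms at the saddle point, and the path has a single stage. Geometry comes before energy. The optimised saddle point has C9-C3 measuring 2.21 Å at the transition state. On this carbon-carbon distance, the forecast of 2.15 Å for C9-C3 was 0.06 Å too short, which counts as a hit. For reference, the same contact ends as C9-C3 measuring 1.50 Å at the product end of the path. The second contact appears as O2-C5 measuring 2.70 Å at the transition state. The forecast of 2.55 Å for O2-C5 was 0.15 Å too short, which counts as a hit. In the closed ring one finds O2-C5 measuring 1.49 Å at the product end of the path.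

The orbital energies of the separate molecules are also available: the gap from the HOMO of partner B to the LUMO of partner A at B3LYP-D3(BJ)/def2-SVP, 4.4 eV, is smaller than the gap from the HOMO of partner A to the LUMO of partner B at B3LYP-D3(BJ)/def2-SVP, 8.2 eV. The flow of charge at the saddle point can be stated once a convention is fixed: by bond order is meant the Wiberg bond order in the IAO basis, by charge the IAO charge, at B3LYP-D3(BJ)/def2-SVP. By that count, partner B has given up 0.11 e of charge at the transition state.

The energies need a convention as well: what follows is electronic energy at ωB97M-V/def2-TZVP on geometries from B3LYP-D3(BJ)/def2-SVP in the gas phase wherever nothing else is named, with each barrier counted from the separated molecules. A division of the climb into parts exists only at the level of the geometry, where the 14.7 kcal/mol of electronic energy to distort partner A, the 2.7 kcal/mol of electronic energy to distort partner B and the electronic interaction energy of -13.0 kcal/mol between them add up to the barrier of 4.4 kcal/mol in electronic energy above the separated molecules at B3LYP-D3(BJ)/def2-SVP in the gas phase. The reaction as a whole comes with a reaction energy of -57.2 kcal/mol in electronic energy between the separate, relaxed molecules of the two sides at ωB97M-V/def2-TZVP//B3LYP-D3(BJ)/def2-SVP in the gas phase. With the single-point energies on the same geometries, the saddle point stands as a 9.2 kcal/mol barrier in electronic energy above the separated molecules at ωB97M-V/def2-TZVP//B3LYP-D3(BJ)/def2-SVP in the gas phase. As to that height, the blind forecast of 10.5 kcal/mol for the barrier in electronic energy above the separated molecules at ωB97M-V/def2-TZVP//B3LYP-D3(BJ)/def2-SVP in the gas phase was 1.3 kcal/mol too high, which counts as a hit.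

What remains is the position of the saddle point along the path, for which the bond orders are the yardstick. In the calculation, C9-C3 has covered 26% of the way to its product bond order at the transition state, and O2-C5 has covered 14% of the way to its product bond order. Over both contacts, the two forming bonds have made 20% of their change in bond order on average. The bonds already present in the two molecules can be read the same way: the saddle point shows C9-N7 with a bond order of 2.06, C3-C5 with a bond order of 1.67 and N7-O2 with a bond order of 1.46. Regarding the position itself, the blind forecast that the transition state would be early holds: this is an early transition state.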